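I start with what is drawn. The first molecule is `CC(=O)[C:1]#[N+:9][N-:3]C`. C1 carries an acetyl group and is triply bonded to N9, which has the formal positive charge. N3 has the formal negative charge and a methyl group. The second molecule is `N#C[C:4](C#N)=[CH2:8]`. C4 bears two cyano groups, and C8 is a plain methylene end. The product is `CC(=O)[C:1]1=[N:9][N:3](C)[CH2:8][C:4]1(C#N)C#N`, a ring of five atoms. To get there, C1-C4 forms and N3-C8 forms. I commit to that bookkeeping and move on.

What would someone say who sees only these drawings? The forecaster reasoned that N3 is the nucleophilic end of the first molecule. It reasoned that the two cyano groups make the alkene a very good acceptor at C8. The forecaster thought that the acetyl group on C1 makes the first molecule somewhat less nucleophilic, so the climb was expected to be slightly raised by it. With such a polar pairing the barrier should be low. For the reaction energy, the forecaster argued that two new sigma bonds are bought with two pi bonds and a high-energy starting molecule. A strongly exothermic step was expected.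

Now I need an energy, and with it a convention: the level is ωB97M-V/def2-TZVP//B3LYP-D3(BJ)/def2-SVP in the gas phase and the energies are given in electronic energy, unless something else is named; a barrier is counted from the separated molecules. With that fixed, I find for the saddle point a barrier in electronic energy above the separated molecules at ωB97M-V/def2-TZVP//B3LYP-D3(BJ)/def2-SVP in the gas phase that comes to 0.0 kcal/mol. On the height of the climb, the blind forecast of 10.0 kcal/mol for the barrier in electronic energy above the separated molecules at ωB97M-V/def2-TZVP//B3LYP-D3(BJ)/def2-SVP in the gas phase lies 10.0 kcal/mol over the calculated value. The product side shows a reaction energy in electronic energy between the separate, relaxed molecules of the two sides at ωB97M-V/def2-TZVP//B3LYP-D3(BJ)/def2-SVP in the gas phase that comes to -64.9 kcal/mol. The blind forecast of -46.0 kcal/mol for the reaction energy in electronic energy between the separate, relaxed molecules of the two sides at ωB97M-V/def2-TZVP//B3LYP-D3(BJ)/def2-SVP in the gas phase lies 18.9 kcal/mol over the calculated value.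

From where do I count? The two molecules form a complex on their way in. Taking that complex as the start, the calculation has a barrier in electronic energy above the complex of the two partners at ωB97M-V/def2-TZVP//B3LYP-D3(BJ)/def2-SVP in the gas phase that comes to 5.9 kcal/mol. The same saddle point now has a second number.

Next I keep the geometries and change the level. Side by side, on the geometries optimised at B3LYP-D3(BJ)/def2-SVP, the saddle point's and those of the minima on both sides, the barrier in electronic energy above the separated molecules in the gas phase comes to -4.7 kcal/mol at B3LYP-D3(BJ)/def2-SVP, 4.1 kcal/mol at B3LYP/6-31G(d), 1.0 kcal/mol at M06-2X/def2-TZVP, -2.6 kcal/mol at ωB97X-D/def2-SVP and 0.0 kcal/mol at ωB97M-V/def2-TZVP. I take the shifts one at a time. As a beginning, in electronic energy in the gas phase, the change from B3LYP-D3(BJ)/def2-SVP to ωB97X-D/def2-SVP//B3LYP-D3(BJ)/def2-SVP raises the barrier, counted from the separated molecules, by 2.1 kcal/mol. Then in electronic energy in the gas phase, the change from B3LYP-D3(BJ)/def2-SVP to M06-2X/def2-TZVP//B3LYP-D3(BJ)/def2-SVP raises the barrier, counted from the separated molecules, by 5.7 kcal/mol. And in electronic energy in the gas phase, the change from B3LYP-D3(BJ)/def2-SVP to B3LYP/6-31G(d)//B3LYP-D3(BJ)/def2-SVP raises the barrier, counted from the separated molecules, by 8.8 kcal/mol.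

The surroundings remain. For acetonitrile, going from the gas phase to the SMD (solvation model based on density) continuum model of acetonitrile at B3LYP-D3(BJ)/def2-SVP, in electronic energy, moves the barrier, counted from the separated molecules, by 0.2 kcal/mol, which counts as about the same. For toluene, going from the gas phase to the SMD (solvation model based on density) continuum model of toluene at B3LYP-D3(BJ)/def2-SVP, in electronic energy, moves the barrier, counted from the separated molecules, by 0.3 kcal/mol, which counts as about the same.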